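Problem. Consider the rearrangement `C=[C:4]([C:3](C)=O)/[C:8](C)=[CH:9]\N>>C=[C:4]=[C:8](C)[CH:9](N)[C:3](C)=O`, in which one molecule gives one molecule. How high is the barrier, and what are the lengths of C3-C9 and C3-C4 at the transition state? What follows is electronic energy at B3LYP-D3/TZVP in the gas phase wherever nothing else is named, with each barrier counted from the reactant as the data set optimised it on its own. The energies are the RGD1 data set's own, at B3LYP-D3/TZVP; the set assigned the saddle point to this reaction with a trained classifier and reports no path followed from it at a DFT level; bond orders and charges are ours, at B3LYP-D3(BJ)/def2-SVP on the data set's geometries.

Solution. What has to be known at the beginning is which bonds differ between the two drawn structures. In the reactant the carbonyl carbon C3 of the acetyl group is bonded to C4. In the product it is bonded to C9, the carbon that bears the amino group. Between the two pictures C3-C4 breaks and C3-C9 forms. The drawn structures also show that C4-C8 rises to a double bond and that C8-C9 drops to a single bond. In the product C4 is the middle carbon of an allene, and C9 has four single bonds.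

What kind of transition state does that require? C3, C4, C8 and C9 are the reacting atoms, and they form a ring of four atoms.

How high would one put the barrier from the structures alone? The forecaster reasoned that the amino group should push electron density toward C9, which is probably mistaken, since in an enamine that density builds up on the far carbon, here C8. It reasoned further that the acetyl carbonyl could hold charge while its bond to C4 gives. The forecaster concluded that such charge separation should make the shift cheaper than an acyl shift without these groups. It also expected the product to lie above the reactant, since conjugation would be given up for an allene. For the climb the calculation gives a barrier of 74.7 kcal/mol in electronic energy at B3LYP-D3/TZVP in the gas phase (above the reactant as the data set optimised it on its own). On the barrier, the blind forecast of 32.0 kcal/mol for the barrier in electronic energy at B3LYP-D3/TZVP in the gas phase (above the reactant as the data set optimised it on its own) came out 42.7 kcal/mol too low.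

How do the two sides stand to one another? The calculation gives a reaction energy of 17.1 kcal/mol in electronic energy at B3LYP-D3/TZVP in the gas phase (between the molecules of the two sides, each as the data set optimised it on its own). For the way back it gives a reverse barrier of 57.6 kcal/mol in electronic energy at B3LYP-D3/TZVP in the gas phase (above the product as the data set optimised it on its own).

How long are the two bonds to C3 at the saddle point? The forecaster pictured C3 bound partly to both C4 and C9 at once. It expected the forming bond to be slightly the longer of the two, because it thought the product lies above the reactant, but that reasoning runs Hammond's postulate backwards: an uphill step suggests a late transition state, with a shorter forming bond. In the calculated geometry C3-C9 at the transition state, 2.20 Å, is longer than C3-C4, 2.16 Å. On the forming bond, the blind forecast of 2.18 Å for C3-C9 at the transition state came out 0.02 Å too short, which counts as a hit. On the breaking bond, the forecast of 2.08 Å for C3-C4 came out 0.08 Å too short, which counts as a hit.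

Lengths alone leave open how much bonding C3 keeps, and that question needs a definition: bond orders are Wiberg bond orders in the IAO basis and charges are IAO charges, at B3LYP-D3(BJ)/def2-SVP on the data set's geometries. The calculation finds a bond order of 0.30 for C3-C9 at the transition state and a bond order of 0.31 for C3-C4. On how far each has come: C3-C9 stands at 31% of its change in bond order, and C3-C4 stands at 69% of its change in bond order. The three-carbon fragment shows a bond order of 1.25 for C4-C8 and a bond order of 1.21 for C8-C9.

How much charge separation is there at the saddle point? The calculation puts C3 with a charge of 0.37 e, with C4 with a charge of -0.12 e and C9 with a charge of -0.10 e.

The answer: a barrier of 74.7 kcal/mol in electronic energy at B3LYP-D3/TZVP in the gas phase (above the reactant as the data set optimised it on its own); C3-C9 at 2.20 Å and C3-C4 at 2.16 Å at the transition state.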